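Start at the reactant end of the path, where the two molecules are still separate and every bond stands as drawn. The reaction as drawn is `c1ccc([C:1]#[N+:6][S-:5])cc1.C[C:8]#[C:7]C(F)F>>C[c:8]1[c:1](-c2ccccc2)[n:6][s:5][c:7]1C(F)F`.

The step drawn here, read from left to right, is a 1,3-dipolar cycloaddition of a nitrile sulfide to an alkyne.

Take the left-hand molecule. A phenyl ring hangs on C1, C1 is triple-bonded to N6, and N6 carries S5 at the end of the chain. C1 and S5 are the two ends of that three-atom chain. The second molecule is a short alkyne: C8 carries a methyl group, C7 carries a difluoromethyl group, and C8 and C7 share the triple bond, so this molecule offers two carbon ends as well.

The product on the right is a five-membered ring of three carbons, one nitrogen and one sulfur, with the nitrogen and the sulfur bonded to each other. The phenyl, methyl and difluoromethyl groups all stay on, one to each ring carbon. Two bonds form to make that ring: C1-C8 and S5-C7. C1-N6 and C8-C7 are drawn triple on the left and stand inside the ring on the right.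

For the numbers on these bonds, bond orders are Wiberg bond orders in the IAO basis. Unless the sentence names something else, read every energy as electronic energy at B3LYP-D3(BJ)/def2-SVP in the gas phase and every barrier as measured from the complex of the two partners.

How far apart are C1 and C8, and S5 and C7, partway up the climb? The point at 25% of the stretch of the path in which the bonds change has an electronic energy at B3LYP-D3(BJ)/def2-SVP in the gas phase of 18.4 kcal/mol above the complex of the two partners, with 2.38 Å for C1-C8 (bond order 0.20), 2.64 Å for S5-C7 (0.23).

Where does the transition state lie? The transition state lies at 26% of the stretch of the path in which the bonds change.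

How high is the top of the climb? The step has a barrier that comes to 18.3 kcal/mol in electronic energy above the complex of the two partners at B3LYP-D3(BJ)/def2-SVP in the gas phase. Beside it stands a barrier that comes to 19.0 kcal/mol in electronic energy above the complex of the two partners at ωB97M-V/def2-TZVP//B3LYP-D3(BJ)/def2-SVP in the gas phase.

How far have the new bonds come at the top? At the transition state the two forming bonds stand, on average, at 19% of their change in bond order; under 40% counts as early and over 60% as late, so it is early; the per cent of the stretch measures something else, the place on the way.

The path runs in one stage.

Look again at C1-C8 and S5-C7: the point at 51% of the stretch of the path in which the bonds change has an electronic energy at B3LYP-D3(BJ)/def2-SVP in the gas phase of 5.6 kcal/mol above the complex of the two partners, with 1.94 Å for C1-C8 (bond order 0.66), 2.41 Å for S5-C7 (0.60).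

At 51% of that stretch the path is not yet at its end: the energy there lies 72.3 kcal/mol above the minimum at the product end of the path. The whole step carries a -66.7 kcal/mol reaction energy in electronic energy between the minima at the two ends of the path at B3LYP-D3(BJ)/def2-SVP in the gas phase. B3LYP-D3(BJ)/def2-SVP puts this step's reaction energy too high: on the same geometries ωB97M-V/def2-TZVP gives -76.4 kcal/mol.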